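`C[N:9](C)C.CC[C@H](C)[CH2:1][F:2]`

Student: What happens when this amine meets this alkyl fluoride, and how high is the barrier?

Tutor: Let us begin with what the drawing shows. N9 carries three methyl groups. C1 is a methylene carbon that carries F2, and its other neighbour is a stereogenic carbon bearing a methyl group and an ethyl group. Written out with its labels, the step is `C[N:9](C)C.CC[C@H](C)[CH2:1][F:2]>>CC[C@H](C)[CH2:1][N+:9](C)(C)C.[F-:2]`. As drawn, from left to right, this step is a Menshutkin reaction (an amine with an alkyl halide). Two bonds change: N9-C1 forms and C1-F2 breaks. On the product side N9 has four carbon neighbours and a positive formal charge, while F2 stands alone as fluoride with a negative formal charge.

Now for what one would expect from the structures alone. The forecaster reasoned that fluoride would be a poor leaving group. It argued that the carbon-fluorine bond would be strong and costly to stretch, and it expected the barrier to carry that cost. The forecaster inferred that N9-C1 should run ahead of C1-F2 because fluoride would leave reluctantly. It concluded that the transition state would be late, with N9-C1 nearly formed and C1-F2 stretched. The forecaster expected a single continuous stage through one transition state, with no intermediate on the way.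

Now to the calculation. For everything that comes next, the level is B3LYP-D3(BJ)/ma-def2-SVP (with p functions on hydrogen) in a conductor-like polarizable continuum model of acetonitrile and the energies are given in electronic energy, unless something else is named; a barrier is counted from the complex of the two partners; the geometries were optimised in that medium too. The bond orders are of Wiberg's kind, in the IAO basis.

Watch the atoms N9, C1 and F2: at 25% of the stretch of the path in which the bonds change the electronic energy at B3LYP-D3(BJ)/ma-def2-SVP (with p functions on hydrogen) in a conductor-like polarizable continuum model of acetonitrile is 17.2 kcal/mol above the complex of the two partners, with N9-C1 at 2.34 Å (bond order 0.17), C1-F2 at 1.72 Å (0.58).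

Where does the transition state lie? The transition state lies at 47% of the stretch of the path in which the bonds change. The blind forecast that the transition state would be late does not hold: judged by how far the bond changes have come at the transition state, 50% on average (under 40% early, over 60% late), the transition state is central; the per cent of the stretch says where it lies on the way, which is another measure. On the sequence of the two bonds, the blind forecast that N9-C1 would change before C1-F2 along the path has the numbers leaning against it: the bond orders put C1-F2 ahead, though not by enough on every measure for a firm call.

How high is that transition state? The calculation gives a barrier in electronic energy above the complex of the two partners at ωB97M-V/def2-TZVP//B3LYP-D3(BJ)/ma-def2-SVP (with p functions on hydrogen) in a conductor-like polarizable continuum model of acetonitrile that comes to 28.1 kcal/mol. Beside it stands a barrier in electronic energy above the complex of the two partners at B3LYP-D3(BJ)/ma-def2-SVP (with p functions on hydrogen) in a conductor-like polarizable continuum model of acetonitrile that comes to 22.0 kcal/mol. The blind forecast of 34.0 kcal/mol for the barrier in electronic energy above the complex of the two partners at B3LYP-D3(BJ)/ma-def2-SVP (with p functions on hydrogen) in a conductor-like polarizable continuum model of acetonitrile came out 12.0 kcal/mol too high.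

How many stages does the path run in? The blind forecast that the path would run in one stage holds: the path runs in one stage.

Now look again at N9-C1 and C1-F2 on the other side of the barrier: at 75% of the stretch of the path in which the bonds change the electronic energy at B3LYP-D3(BJ)/ma-def2-SVP (with p functions on hydrogen) in a conductor-like polarizable continuum model of acetonitrile is 15.5 kcal/mol above the complex of the two partners, with N9-C1 at 1.86 Å (bond order 0.67), C1-F2 at 2.22 Å (0.12). The point at 75% of that stretch is not the path's end: its energy stands 23.1 kcal/mol above the minimum at the product end of the path. The calculation gives a reaction energy of -7.6 kcal/mol in electronic energy between the minima at the two ends of the path at B3LYP-D3(BJ)/ma-def2-SVP (with p functions on hydrogen) in a conductor-like polarizable continuum model of acetonitrile.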